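`CC(=O)/[CH:3]=[N+:1](/C)[O-:5].CO[C:9]#[CH:8]>>CO[C:9]1=[CH:8][O:5][N:1](C)[C@@H:3]1C(C)=O`

`CC(=O)/[CH:3]=[N+:1](/C)[O-:5].C1CC1[C:9]#[CH:8]>>CC(=O)[C@@H:3]1[N:1](C)[O:5][CH:8]=[C:9]1C1CC1`

Each of the two reactions drawn here, read from left to right, is a 1,3-dipolar cycloaddition of a nitrone to an alkyne.

The methoxy member carries a methoxy group on C9 where the cyclopropyl member carries a cyclopropyl group, and that is the single change between the two structures. The other partner is the same in both: a nitrone, in which C3 is double-bonded to N1, N1 bears a methyl group and O5, the formal charges are positive on N1 and negative on O5, and C3 bears a hydrogen and an acetyl group. The partner with the varied group is a terminal alkyne, with C9 triple-bonded to C8 and a hydrogen on C8. In both members two bonds form, C3-C9 and O5-C8; C3-N1 drops to a single bond, C9-C8 drops to a double bond, and no atom loses its link to a neighbour. The varied group stands directly on C9, an atom that gains a bond. Each product is a five-membered ring of N1, O5, C8, C9 and C3, with the formal charges gone, the acetyl group on C3, the methyl group on N1, and the methoxy or cyclopropyl group on C9.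

The two barriers have the same kind of zero: the separated molecules; one set of geometries, from the gas phase, serves both media; at 1.0 kcal/mol or less a gap counts as too close to call; electronic energy and the level B3LYP-D3(BJ)/def2-SVP apply to every barrier here.

In the gas phase the barrier is 9.9 kcal/mol for the methoxy member and 8.5 kcal/mol for the cyclopropyl member; the gap is 1.4 kcal/mol, and the lower barrier is the cyclopropyl member's.

The methoxy member's barrier stands at 13.4 kcal/mol and the cyclopropyl member's at 12.8 kcal/mol in a conductor-like polarizable continuum model of acetonitrile; the gap, 0.6 kcal/mol, is too close to call.

Between the gas phase and the conductor-like model of acetonitrile the two barriers move by +3.5 kcal/mol (the methoxy member) and +4.3 kcal/mol (the cyclopropyl member); taken as the cyclopropyl member's barrier less the methoxy member's, the gap is -1.4 kcal/mol in the gas phase and -0.6 kcal/mol in the conductor-like model of acetonitrile, a move of 0.8 kcal/mol.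

With 438 pairs of 420 reactions of this class counted, a single barrier moves by a median of 4.0 kcal/mol, the gap of a pair by a median of 0.4 kcal/mol, signs left aside; eight of ten gaps stay within 0.9 kcal/mol; taken over the 285 pairs whose gap is called in the gas phase: the same order in the conductor-like model of acetonitrile in 244, the other order in 2, too close to call in 39; the class's count takes in this pair too.

With a further pair of the class in view, the estimate of the gap in the conductor-like model of acetonitrile is the gap in the gas phase, to within 0.9 kcal/mol in eight cases of ten; a barrier by itself moves by 4.0 kcal/mol in the median, at least twice as far as a gap (0.4 kcal/mol); how true the continuum model is lies outside these numbers.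

With 0.8 kcal/mol, the move of this pair's gap lies within the allowance of 0.9 kcal/mol; the cyclopropyl member has the lower barrier in the gas phase; in the conductor-like model of acetonitrile the two are too close to call.

How often such an estimate holds was counted on some computed cases of the class; for further cases it may hold less often.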